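`COc1cc[c:9]([C:5](=[O:7])[N-:1][O:6][C:3](C)=O)cc1`

I start with the drawing. C9 is a ring carbon, and the ring carries a methoxy group opposite it. C9 holds C5, a carbonyl carbon with O7 on it. C5 is bonded to N1. N1 bears the formal negative charge. N1 is also bonded to O6, and O6 is bonded to C3, the carbonyl carbon of an acetyl group.

I write the step down: `COc1cc[c:9]([C:5](=[O:7])[N-:1][O:6][C:3](C)=O)cc1>>COc1cc[c:9]([N:1]=[C:5]=[O:7])cc1.C[C:3](=O)[O-:6]`. The step drawn here, read from left to right, is a Lossen rearrangement of an O-acyl hydroxamate anion to an isocyanate and a carboxylate ion.

Now I read the changes off the two sides. On the left, C9 is joined to C5. On the right, C9 is joined to N1. So C9-N1 forms and C9-C5 breaks. The aryl ring has moved from carbon to nitrogen. N1-O6 breaks as well, and O6 leaves with C3 as a carboxylate ion. That makes three drawn bonds that form or break: one forms, two break. C5-N1 rises to a double bond, and the new chain on the ring runs N1, C5, O7. The negative charge is drawn on N1 on the left and on O6 on the right. The methoxy group stands unchanged on both sides. I am done with the drawing.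

For numbers I fix the terms. Unless something else is named, an energy here is an electronic energy at B3LYP-D3(BJ)/ma-def2-SVP (with p functions on hydrogen) in a conductor-like polarizable continuum model of water, and a barrier is counted from the minimum at the reactant end of the path; the geometries were optimised in that medium too. Charges are IAO charges and bond orders are Wiberg bond orders in the IAO basis.

I follow three bonds along the path: C9-N1, C9-C5 and N1-O6. 24% into the stretch of the path in which the bonds change, the electronic energy at B3LYP-D3(BJ)/ma-def2-SVP (with p functions on hydrogen) in a conductor-like polarizable continuum model of water stands at 20.3 kcal/mol above the minimum at the reactant end of the path; C9-N1 is 2.13 Å long (bond order 0.15), C9-C5 is 1.55 Å long (0.84), N1-O6 is 1.92 Å long (0.54).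

Where does the transition state lie? The transition state lies at 38% of the stretch of the path in which the bonds change. The calculation gives a barrier in electronic energy above the minimum at the reactant end of the path at B3LYP-D3(BJ)/ma-def2-SVP (with p functions on hydrogen) in a conductor-like polarizable continuum model of water that comes to 24.7 kcal/mol. Beside it I set a barrier in electronic energy above the minimum at the reactant end of the path at ωB97M-V/def2-TZVP//B3LYP-D3(BJ)/ma-def2-SVP (with p functions on hydrogen) in a conductor-like polarizable continuum model of water that comes to 29.2 kcal/mol.

How far have the bond changes come at that saddle point? Judged by how far the bond changes have come at the transition state, 45% on average (under 40% early, over 60% late), the transition state is central; the per cent of the stretch says where it lies on the way, which is another measure.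

Do N1-O6, C9-N1 and C9-C5 change together or one after the other? Along the path C9-N1 lags behind N1-O6, and along the path C9-C5 lags behind N1-O6. The path has a single stage.

Now I return to C9-N1 and C9-C5. 76% into the stretch of the path in which the bonds change, the electronic energy at B3LYP-D3(BJ)/ma-def2-SVP (with p functions on hydrogen) in a conductor-like polarizable continuum model of water stands at 4.0 kcal/mol below the minimum at the reactant end of the path; C9-N1 is 1.48 Å long (bond order 0.88), C9-C5 is 1.96 Å long (0.14), N1-O6 is 2.61 Å long (0.01). At 76% of that stretch the path is not yet at its end: the energy there lies 30.2 kcal/mol above the minimum at the product end of the path. Over the whole step the computed figure is a reaction energy in electronic energy between the minima at the two ends of the path at B3LYP-D3(BJ)/ma-def2-SVP (with p functions on hydrogen) in a conductor-like polarizable continuum model of water that comes to -34.2 kcal/mol.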